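`C[C:6]1(C)[O:8][CH:7]=[C:1]1C(=O)C(F)(F)F>>C[C:6](C)=[C:1](C(=O)C(F)(F)F)[CH:7]=[O:8]`

`CCC[C:1]1=[CH:7][O:8][C:6]1(C)C>>CCC[C:1]([CH:7]=[O:8])=[C:6](C)C`

As drawn, from left to right, either reaction is a four-electron ring opening of a 2H-oxete.

The single change between the two structures is the group on C1. The trifluoroacetyl member carries a ketone carbonyl there, whose carbon also bears a trifluoromethyl group, and the propyl member carries a straight propyl chain. Everything else is the same in both. Each starting molecule is a four-membered ring of three carbons and one oxygen. C1 is double-bonded to C7, C7 bears one hydrogen and is bonded to O8, O8 is bonded to C6, and C6 bears two methyl groups and closes the ring to C1. In both reactions one bond breaks, O8-C6, and the ring opens. O8-C7 rises to a double bond, C1-C6 rises to a double bond, and C7-C1 drops to a single bond. The varied group sits on C1, next to C6, which is one end of the breaking bond; C1 itself is one end of C1-C6 and of C7-C1. Each product is an open chain with an aldehyde group on C1, and C1 is double-bonded to C6, which keeps its two methyl groups. In the product of the trifluoroacetyl member, C1 also holds the ketone carbonyl; in that of the propyl member, it holds the propyl chain.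

Both members' barriers are counted from the reactant at its lowest located minimum; all barriers here are electronic energies from one level, B3LYP-D3(BJ)/def2-SVP; no structure is optimised anew in the solvent model: the geometries are the gas-phase ones; at 1.0 kcal/mol or less a gap counts as too close to call.

The barriers in the gas phase are 18.9 kcal/mol for the trifluoroacetyl member and 25.9 kcal/mol for the propyl member: the trifluoroacetyl member has the lower barrier, by 7.0 kcal/mol.

For the trifluoroacetyl member the barrier in a conductor-like polarizable continuum model of acetonitrile is 16.5 kcal/mol, for the propyl member it is 23.7 kcal/mol: the trifluoroacetyl member has the lower barrier, by 7.2 kcal/mol.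

The change from the gas phase to the conductor-like model of acetonitrile moves the trifluoroacetyl member's barrier by -2.4 kcal/mol and the propyl member's by -2.2 kcal/mol: the gap (the propyl member's barrier less the trifluoroacetyl member's) goes from +7.0 kcal/mol to +7.2 kcal/mol and so moves by 0.2 kcal/mol.

Taking the counted pairs of the class together, 368 pairs of 264 reactions, a barrier's move has a median size of 1.8 kcal/mol, a gap's move one of 0.4 kcal/mol, and eight of ten gaps move by no more than 0.9 kcal/mol; counted over the 296 pairs whose gap is called in the gas phase: the same order in the conductor-like model of acetonitrile in 287, the other order in none, too close to call in 9; this pair is among those counted.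

Should a further pair of this class come up, the gap in the gas phase stands for the gap in the conductor-like model of acetonitrile, give or take 0.9 kcal/mol in eight cases of ten; against a gap's 0.4 kcal/mol, a barrier's own median move is 1.8 kcal/mol: twice as much or more; how true the continuum model is lies outside these numbers.

For this pair the gap's move is 0.2 kcal/mol: within the 0.9 kcal/mol that covers eight cases of ten; and the order stands: the lower barrier is the trifluoroacetyl member's in the gas phase and in the conductor-like model of acetonitrile.

How often such an estimate holds was counted on some computed cases of the class; for further cases it may hold less often.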